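Which groups sit on or next to the reacting atoms? The reaction as drawn is `[BH3-:4][NH3+:1].CCC[C:6](C1CC1)=[O:7]>>[BH2:4][NH2:1].CCC[C@@H:6](C1CC1)[OH:7]`.

What does the boron partner bring? It is `[BH3-:4][NH3+:1]`, in which B4 and N1 are joined to each other and each carries three hydrogens. Of these hydrogens, H4 stands on B4 and H1 stands on N1. B4 carries a formal negative charge and N1 a formal positive one.

What does the other partner bring? It is `CCC[C:6](=[O:7])C1CC1`, a ketone. Its carbonyl carbon C6 is double-bonded to O7 and bears two carbon groups: an unbranched propyl chain and a cyclopropyl group. The cyclopropyl group is a ring of three carbon atoms. As drawn, C6 and O7 carry no hydrogen.

What stands on the right of the arrow? One product is `[BH2:4][NH2:1]`, with B4 and N1 still joined, two hydrogens on each and no formal charge on either. The other is `CCC[C@H:6]([OH:7])C1CC1`, a secondary alcohol. Here C6 bears the former H4, the propyl chain, the cyclopropyl group and O7, and O7 bears the former H1. C6 is drawn with one definite configuration.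

What kind of step is this?

The step drawn here, read from left to right, is a transfer of two hydrogens from an amine borane to a carbonyl group.

Which bonds change between those structures? Two bonds form and two break. On the ketone, H4-C6 forms at the carbonyl carbon and H1-O7 forms at the oxygen. On the amine borane, B4-H4 breaks and H1-N1 breaks. So H4 passes from boron to carbon, and H1 passes from nitrogen to oxygen. The two hydrogens start on neighbouring atoms, B4 and N1, and end on neighbouring atoms, C6 and O7. C6-O7 drops to a single bond. B4-N1 is drawn as a single line on both sides.

How far have these four bonds come at the saddle point of this step, and where does that place the step among its like? The calculation followed the path from the saddle point down to both ends.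

Counted from the complex of the two partners, the energies are electronic, at B3LYP-D3(BJ)/def2-SVP in the gas phase; how far a bond has come is measured by the share made of its change in Wiberg bond order from end to end of the path. 14.9 kcal/mol up to the saddle point, -7.2 kcal/mol from end to end of the path. The saddle point has H1-O7 at 1.31 Å (bond order 0.34), H4-C6 at 1.39 Å (bond order 0.41), H1-N1 at 1.18 Å (bond order 0.56) and B4-H4 at 1.36 Å (bond order 0.52).

On the mean the four forming and breaking bonds have come 40% of their way at the saddle point; the 235 steps of its class computed alike show a median of 38%, eight of ten between 34% and 40%: this step lies at the upper edge of that span, within a point of its end. Cut in two at their median reaction energy, -17.5 kcal/mol, these steps part so: the more downhill half has its saddle points at a median of 36%, the other half at 39%: in this class the bonds have come less far at the saddle points of the more downhill steps; this step is of the less downhill half. Taken class by class, 167 classes computed alike: the classes' saddle points lie at a median of 26% in the third with the most downhill median reaction energies (-107.9 kcal/mol to -35.0 kcal/mol), 39% in the middle third, 51% in the third at the uphill end (-7.8 kcal/mol to +38.4 kcal/mol); this step's class, at -17.5 kcal/mol, belongs to the middle third; for related steps textbooks know this direction, the more downhill the earlier the saddle point, as the Hammond postulate. Within 4 points of the median of this step's class: there lie eight of ten or more of its steps, and so much a next step of the class has to allow for; less far the more downhill that next step is.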